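Notes to self, ring closure of `C/C=C/C(N)=C/N` to `C[C@@H]1C=C(N)[C@H]1N`.

On seeing the structures, the forecaster thought of a four-electron electrocyclic closure, in which the two ends of the diene would turn toward each other until they join. Reading the drawing with labels, `C/[CH:9]=[CH:6]/[C:3](N)=[CH:5]/N>>C[C@H:9]1[C@H:5](N)[C:3](N)=[CH:6]1`: the chain runs C9, C6, C3, C5. C9 carries the methyl group, C3 and C5 each carry an amino group. C5-C9 forms, and that closes a ring of four atoms. In the drawing C3-C5 drops to a single bond. C6-C9 drops to a single bond too. C3-C6 rises to a double bond.

Where along the path would the transition state sit? The forecaster reasoned that opening the small ring should be the easy direction, so that closing it should cost energy. From there it reasoned that the transition state should look like the ring and not like the open diene, and it guessed a late one.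

How high would the barrier be? The forecaster thought the methyl group on C9 should matter little. It reasoned that the amino group on C3 would simply conjugate with the new ring double bond. The amino group on C5 was expected to count, because the forecaster pictured its lone pair mixing with the changing pi system at the transition state. The forecaster concluded that the climb should be eased by this, but that it should stay high, because the cost of the small ring and of the lost conjugation between the two original double bonds would still have to be paid.

How long would the new bond be at the saddle point? The forecaster expected a length typical of a partly made sigma bond in a closure of this kind.

Now the calculation, geometry to begin with. The path runs in one stage. At the saddle point the calculation gives a C5-C9 distance of 2.18 Å at the transition state, with a single imaginary frequency of 391i cm-1. In the closed ring it gives a C5-C9 distance of 1.59 Å at the product end of the path.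

For the bookkeeping of the bonds, the charges are IAO charges and the bond orders are of Wiberg's kind, in the IAO basis, at B3LYP-D3(BJ)/def2-SVP. The new bond shows a C5-C9 bond order of 0.51 at the transition state, and C5-C9 stands at 50% of its change in bond order. Around the rest of the ring the calculation finds a C3-C5 bond order of 1.21, a C3-C6 bond order of 1.52 and a C6-C9 bond order of 1.30. The two ends carry a charge of -0.08 e on C5 at the reactant end of the path and a charge of -0.14 e on C9. At the saddle point the calculation puts a charge of -0.05 e on C5 at the transition state and a charge of -0.15 e on C9.

Energies next; the level is ωB97M-V/def2-TZVP//B3LYP-D3(BJ)/def2-SVP in the gas phase and the energies are given in electronic energy, unless something else is named; a barrier is counted from the minimum at the reactant end of the path. The calculation gives a 34.9 kcal/mol barrier in electronic energy above the minimum at the reactant end of the path at ωB97M-V/def2-TZVP//B3LYP-D3(BJ)/def2-SVP in the gas phase. For the whole step it gives a reaction energy of 6.7 kcal/mol in electronic energy between the minima at the two ends of the path at ωB97M-V/def2-TZVP//B3LYP-D3(BJ)/def2-SVP in the gas phase.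

Verdicts, item by item. On the barrier: the blind forecast of 34.0 kcal/mol for the barrier in electronic energy above the minimum at the reactant end of the path at ωB97M-V/def2-TZVP//B3LYP-D3(BJ)/def2-SVP in the gas phase came out 0.9 kcal/mol too low, which counts as a hit. On the new bond: the blind forecast of 2.15 Å for C5-C9 at the transition state came out 0.03 Å too short, which counts as a hit. On the position of the transition state: the blind forecast that the transition state would be late does not hold: the transition state is central.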